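Question: for the ring-forming addition `C=CC[N+:1](=[CH2:6])[O-:8].N#CC[CH:4]=[CH2:7]>>C=CC[N:1]1[CH2:6][C@H:4](CC#N)[CH2:7][O:8]1`, what barrier and what reaction energy does each of the available levels of theory give?

Answer. Start with the structures as drawn. In `C=CC[N+:1](=[CH2:6])[O-:8]`, N1 carries a formal positive charge and three neighbours: the methylene carbon C6, to which it is doubly bonded, the negatively charged oxygen O8, and an allyl group that takes no part in the step. In `N#CC[CH:4]=[CH2:7]`, the reacting double bond joins the terminal methylene C7 to C4, and C4 bears a methylene group that ends in a cyano group. The product `C=CC[N:1]1[CH2:6][C@H:4](CC#N)[CH2:7][O:8]1` is a five-membered ring as drawn, with C4 as its stereocentre. Two bonds form: C6-C4 forms and O8-C7 forms. C6-N1 drops to a single bond, and C4-C7 drops to a single bond as well. At the saddle point the reacting atoms form a ring of five atoms, and its shape is endo.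

The saddle point and the minima on both sides were optimised at B3LYP-D3(BJ)/def2-SVP, and every other level is a single point on those geometries. How high is the barrier at the geometry's own level, and how does the number differ at the other four? On the convention, energies are given in electronic energy at B3LYP-D3(BJ)/def2-SVP in the gas phase, unless something else is named, and a barrier is counted from the separated molecules. The optimisation level yields a barrier in electronic energy above the separated molecules at B3LYP-D3(BJ)/def2-SVP in the gas phase that comes to 6.2 kcal/mol. Across the whole step it yields a -30.8 kcal/mol reaction energy in electronic energy between the separate, relaxed molecules of the two sides at B3LYP-D3(BJ)/def2-SVP in the gas phase.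

Next come the two single points of the first other family, one basis set after another. The calculation finds a barrier in electronic energy above the separated molecules at M06-2X/6-31G(d)//B3LYP-D3(BJ)/def2-SVP in the gas phase that comes to 7.2 kcal/mol, beside a -40.9 kcal/mol reaction energy in electronic energy between the separate, relaxed molecules of the two sides at M06-2X/6-31G(d)//B3LYP-D3(BJ)/def2-SVP in the gas phase. As for the shift, in electronic energy in the gas phase, the change from B3LYP-D3(BJ)/def2-SVP to M06-2X/6-31G(d)//B3LYP-D3(BJ)/def2-SVP moves the barrier, counted from the separated molecules, by 1.0 kcal/mol, which counts as about the same. The second of this pair has a barrier in electronic energy above the separated molecules at M06-2X/def2-TZVP//B3LYP-D3(BJ)/def2-SVP in the gas phase that comes to 12.4 kcal/mol, and with it a -33.0 kcal/mol reaction energy in electronic energy between the separate, relaxed molecules of the two sides at M06-2X/def2-TZVP//B3LYP-D3(BJ)/def2-SVP in the gas phase. Here in electronic energy in the gas phase, the change from B3LYP-D3(BJ)/def2-SVP to M06-2X/def2-TZVP//B3LYP-D3(BJ)/def2-SVP raises the barrier, counted from the separated molecules, by 6.2 kcal/mol.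

The remaining pair is taken in the same order of basis sets. One single point comes out with a barrier in electronic energy above the separated molecules at PBE0-D3(BJ)/def2-SVP//B3LYP-D3(BJ)/def2-SVP in the gas phase that comes to 4.7 kcal/mol and a -38.2 kcal/mol reaction energy in electronic energy between the separate, relaxed molecules of the two sides at PBE0-D3(BJ)/def2-SVP//B3LYP-D3(BJ)/def2-SVP in the gas phase. In electronic energy in the gas phase, the change from B3LYP-D3(BJ)/def2-SVP to PBE0-D3(BJ)/def2-SVP//B3LYP-D3(BJ)/def2-SVP lowers the barrier, counted from the separated molecules, by 1.5 kcal/mol. The other single point of the pair has a barrier in electronic energy above the separated molecules at PBE0-D3(BJ)/def2-TZVP//B3LYP-D3(BJ)/def2-SVP in the gas phase that comes to 9.0 kcal/mol, accompanied by a -33.6 kcal/mol reaction energy in electronic energy between the separate, relaxed molecules of the two sides at PBE0-D3(BJ)/def2-TZVP//B3LYP-D3(BJ)/def2-SVP in the gas phase. For this final entry, in electronic energy in the gas phase, the change from B3LYP-D3(BJ)/def2-SVP to PBE0-D3(BJ)/def2-TZVP//B3LYP-D3(BJ)/def2-SVP raises the barrier, counted from the separated molecules, by 2.8 kcal/mol.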